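The step is drawn as `O[CH:8]=[CH2:2].C=[C:7]1N(C)[C:1]1=O>>C=[C:7]1N(C)[C:1](=O)[CH2:2][CH:8]1O`, and the drawing places a hydroxyl group on C8, one end of the carbon-carbon double bond of vinyl alcohol, with one hydrogen beside it. The other end of that double bond, C2, is a methylene end with two hydrogens. The second molecule is a lactam with a ring of three atoms, made up of one nitrogen and two carbons. C1 is the carbonyl carbon of that ring. C7 is its other carbon and carries an exocyclic methylene group. The ring nitrogen bears a methyl group and is bonded to both C1 and C7, and C1-C7 is the one carbon-carbon bond of the ring. Steps of two public data sets, computed anew, with the same pattern of forming, breaking and order-changing bonds between the same elements make up its class.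

Two bonds form in this step and one breaks. C8-C7 forms, joining the hydroxyl-bearing carbon of vinyl alcohol to the ring carbon with the exocyclic methylene group. C2-C1 forms, joining the methylene end to the carbonyl carbon. C1-C7 breaks, and the ring of three atoms opens at its carbon-carbon bond. C8-C2 drops to a single bond. Every hydrogen stays on the atom that bears it as drawn. At the saddle point the reacting atoms form a ring of four atoms. New in the product is a lactam ring of five atoms, in which C8 and C2 stand between C7 and C1; C8 now bears the hydroxyl group and one hydrogen, and C2 is a methylene group bonded to the carbonyl carbon C1.

Geometries from B3LYP-D3(BJ)/def2-SVP; on them electronic energies in the gas phase, barriers from the separated molecules. The barrier of this step: 40.8 kcal/mol at B3LYP/def2-SVP; 34.8 kcal/mol at B3LYP-D3(BJ)/def2-SVP; the move, -6.0 kcal/mol. The class's own record, 189 steps computed alike: a median move of -7.1 kcal/mol, eight of ten from -8.6 kcal/mol to -5.6 kcal/mol: this step lies inside that span. For a next step of this class computed alike: add the class's median to the barrier at B3LYP/def2-SVP and allow for 1.5 kcal/mol: in eight of ten or more of these steps the sum lay that near the barrier at B3LYP-D3(BJ)/def2-SVP. This step's own sum, 33.7 kcal/mol, misses its barrier at B3LYP-D3(BJ)/def2-SVP by 1.1 kcal/mol: within the allowance; taken as it is, the barrier at B3LYP/def2-SVP misses that at B3LYP-D3(BJ)/def2-SVP by 6.0 kcal/mol; this step is one of the 189 steps counted.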